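Question: for the step `c1cncc(-c2c[c:6]([O:1][CH2:5][CH:2]=[CH2:10])[cH:9][cH:3][cH:4]2)c1>>C1=C(c2cccnc2)[CH:4]=[CH:3][C@@H:9]([CH2:10][CH:2]=[CH2:5])[C:6]1=[O:1]`, how high is the barrier, how long are the two changing bonds at the transition state, and where on the path does that transition state lie?

The forecaster reasoned from the structures that the main cost would be giving up the aromatic ring. It expected the boat arrangement to add to that cost through eclipsing and poorer orbital overlap. The forecaster concluded that the barrier would come from those two costs. The forecaster argued that the pyridyl group and the unsubstituted allyl chain would matter only modestly. The forecaster reasoned that the oxygen lone pairs would let O1-C5 stretch readily, and it expected C9-C10 to be still long at the saddle point. The looser boat geometry should lengthen both partial bonds a little. The forecaster judged that the transition state should be central.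

The step drawn here, read from left to right, is a Claisen-type [3,3]-sigmatropic rearrangement of an allyl vinyl or allyl aryl ether, sulfide or amine.

As drawn, O1 links the ring carbon C6 to the methylene carbon C5 of the allyl chain, whose other end is the terminal methylene C10. C9 is the ring CH next to C6, and the pyridyl ring stands on the ring carbon para to C9. C9-C10 forms and O1-C5 breaks. C6-O1 rises to a double bond, C5-C2 rises to a double bond and C2-C10 drops to a single bond. In the ring, C9-C6 and C9-C3 drop to single bonds while C3-C4 rises to a double bond. The product keeps the pyridyl ring and carries C6 as a ketone carbon in a six-membered ring, with C9 bearing the allyl chain through C10.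

The first thing to look at is the saddle point itself. The six atoms of the ring in which the bonds form and break lie there roughly as in the boat form of cyclohexane. The calculation locates it with a single imaginary frequency of 353i cm-1. In that motion, of the stretching of the two forming and breaking bonds in the imaginary mode, C9-C10 makes up 57%.

The ether linkage starts from an O1-C5 distance of 1.42 Å at the reactant end of the path, and the optimised saddle point has an O1-C5 distance of 2.20 Å at the transition state. The forecast of 2.05 Å for O1-C5 was 0.15 Å too short, which counts as a hit. The new carbon-carbon bond ends with a C9-C10 distance of 1.57 Å at the product end of the path, and the saddle point has a C9-C10 distance of 2.26 Å at the transition state. The forecast of 2.25 Å for C9-C10 was 0.01 Å too short, which counts as a hit.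

How far have the bonds come? Here bond orders are Wiberg bond orders in the IAO basis and charges are IAO charges, at B3LYP-D3(BJ)/def2-SVP. The saddle point carries C9-C10 with a bond order of 0.35 at the transition state and O1-C5 with a bond order of 0.25. Around them stand C6-O1 with a bond order of 1.46, C5-C2 with a bond order of 1.54 and C3-C4 with a bond order of 1.58. The remaining entries are C9-C6 with a bond order of 1.17, C2-C10 with a bond order of 1.42 and C9-C3 with a bond order of 1.27. C9-C10 has made 37% of its change in bond order, while O1-C5 has made 74% of its change in bond order. The two forming and breaking bonds have made 55% of their change in bond order on average. The blind forecast that the transition state would be central holds: this is a central transition state. Along the path O1-C5 changes before C9-C10, and the path runs in one stage.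

How high is the climb? Energies are given in electronic energy at ωB97M-V/def2-TZVP//B3LYP-D3(BJ)/def2-SVP in the gas phase and a barrier is counted from the minimum at the reactant end of the path, unless something else is named. The step as a whole comes with a 10.3 kcal/mol reaction energy at ωB97M-V/def2-TZVP//B3LYP-D3(BJ)/def2-SVP in the gas phase, in electronic energy, between the minima at the two ends of the path. At B3LYP-D3(BJ)/def2-SVP, in electronic energy, a conductor-like polarizable continuum model of toluene in place of the gas phase lowers the barrier, counted from the reactant at its lowest located minimum, by 1.1 kcal/mol. At B3LYP-D3(BJ)/def2-SVP, in electronic energy, a conductor-like polarizable continuum model of acetonitrile in place of the gas phase lowers the barrier, counted from the reactant at its lowest located minimum, by 2.0 kcal/mol. One set of structures, the saddle point and the minima on both sides as optimised at B3LYP-D3(BJ)/def2-SVP, gives a barrier in electronic energy above the minimum at the reactant end of the path in the gas phase of 37.5 kcal/mol at B3LYP-D3(BJ)/def2-SVP, 39.5 kcal/mol at B3LYP/6-31G(d), 35.3 kcal/mol at B3LYP-D3(BJ)/def2-TZVP, 46.6 kcal/mol at M06-2X/6-31G(d) and 44.4 kcal/mol at ωB97M-V/def2-TZVP. The blind forecast of 39.0 kcal/mol for the barrier in electronic energy above the minimum at the reactant end of the path at ωB97M-V/def2-TZVP//B3LYP-D3(BJ)/def2-SVP in the gas phase was 5.4 kcal/mol too low.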